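We begin with the ring of atoms in which the bonds change, and for that we write the step down as drawn: `CC(=O)[C:2]#[N+:7][O-:4].CC[C:9](C(F)(F)F)=[O:3]>>CC[C@@:9]1(C(F)(F)F)[O:4][N:7]=[C:2](C(C)=O)[O:3]1`. At the saddle point the reacting atoms form a ring of five atoms: C2, N7, O4, C9 and O3. Let us walk round it. C2 carries the acetyl group and is bonded to N7, which carries O4. C9 is the carbonyl carbon of the ketone, with an ethyl group and a trifluoromethyl group on it, and O3 is its oxygen. The step drawn here, read from left to right, is a 1,3-dipolar cycloaddition of a nitrile oxide to a carbonyl group.

Two bonds form: C2-O3 is one new bond and O4-C9 is the other. O3-C9 drops to a single bond. C2-N7 is drawn triple on the left and double on the right, and the formal charges on N7 and O4 are gone in the product.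

The saddle point and the minima on both sides are optimised at B3LYP-D3(BJ)/def2-SVP in the gas phase. Every other level we consider here is a single point on those geometries. How high is the barrier at the level of the optimisation? What do the other levels give for this saddle point? And how far does each one differ from the level of the optimisation?

What follows is electronic energy at B3LYP-D3(BJ)/def2-SVP in the gas phase, with each barrier counted from the separated molecules, wherever nothing else is named. For our step the calculation finds a 7.0 kcal/mol barrier in electronic energy above the separated molecules at B3LYP-D3(BJ)/def2-SVP in the gas phase. We now remove the dispersion term and keep the basis set, and on those geometries we have a 13.4 kcal/mol barrier in electronic energy above the separated molecules at B3LYP/def2-SVP//B3LYP-D3(BJ)/def2-SVP in the gas phase. With the dispersion term back in place and a change of basis set, we have a 5.2 kcal/mol barrier in electronic energy above the separated molecules at B3LYP-D3(BJ)/6-31G(d)//B3LYP-D3(BJ)/def2-SVP in the gas phase. A different functional on that basis set gives an 8.3 kcal/mol barrier in electronic energy above the separated molecules at M06-2X/6-31G(d)//B3LYP-D3(BJ)/def2-SVP in the gas phase. On the same geometries, a further basis set gives an 11.2 kcal/mol barrier in electronic energy above the separated molecules at M06-2X/6-311+G(d,p)//B3LYP-D3(BJ)/def2-SVP in the gas phase.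

Now the product against the reactants. The level of the optimisation gives a -35.2 kcal/mol reaction energy in electronic energy between the separate, relaxed molecules of the two sides at B3LYP-D3(BJ)/def2-SVP in the gas phase. With the dispersion term removed, the same geometries give a -29.0 kcal/mol reaction energy in electronic energy between the separate, relaxed molecules of the two sides at B3LYP/def2-SVP//B3LYP-D3(BJ)/def2-SVP in the gas phase. The remaining levels, in the order we have been using, give a -38.9 kcal/mol reaction energy in electronic energy between the separate, relaxed molecules of the two sides at B3LYP-D3(BJ)/6-31G(d)//B3LYP-D3(BJ)/def2-SVP in the gas phase, a -48.5 kcal/mol reaction energy in electronic energy between the separate, relaxed molecules of the two sides at M06-2X/6-31G(d)//B3LYP-D3(BJ)/def2-SVP in the gas phase and a -42.6 kcal/mol reaction energy in electronic energy between the separate, relaxed molecules of the two sides at M06-2X/6-311+G(d,p)//B3LYP-D3(BJ)/def2-SVP in the gas phase.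

We return to the barrier and take the shifts in that same order, beginning with the dispersion term. At B3LYP-D3(BJ)/def2-SVP, in electronic energy, the D3(BJ) dispersion term lowers the barrier, counted from the separated molecules, by 6.4 kcal/mol. Next on the board comes the change of basis set: with B3LYP-D3(BJ)/def2-SVP as the reference, B3LYP-D3(BJ)/6-31G(d)//B3LYP-D3(BJ)/def2-SVP gives a barrier, counted from the separated molecules, that is 1.8 kcal/mol lower, in electronic energy in the gas phase. Then we write down the different functional on that basis set: with B3LYP-D3(BJ)/def2-SVP as the reference, M06-2X/6-31G(d)//B3LYP-D3(BJ)/def2-SVP gives a barrier, counted from the separated molecules, that is 1.3 kcal/mol higher, in electronic energy in the gas phase. The series closes with the further basis set: with B3LYP-D3(BJ)/def2-SVP as the reference, M06-2X/6-311+G(d,p)//B3LYP-D3(BJ)/def2-SVP gives a barrier, counted from the separated molecules, that is 4.2 kcal/mol higher, in electronic energy in the gas phase.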